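`CC1(C2CCCC2)C[C:6](=[O+:7][O-:5])C1`

C6-O5 has to form and C6-O7 drops to a single bond in `CC1(C2CCCC2)C[C:6](=[O+:7][O-:5])C1>>CC1(C2CCCC2)C[C:6]2(C1)[O:7][O:5]2`. As drawn, from left to right, this step is a closure of a carbonyl oxide to a dioxirane. The reactant carries a formal plus on O7 and a formal minus on O5, and the product carries neither charge. The carbon ring has four members and stays as drawn, with a methyl and a cyclopentyl group on one of its carbons. In the product, a three-membered ring with two oxygens shares one carbon with that ring.

How high is the climb between these two minima? And which number earns the name barrier, when one saddle point can be quoted in several kinds of energy, at several levels and in several media?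

Start with one plain quote. Here the level is ωB97M-V/def2-TZVP//B3LYP-D3(BJ)/def2-SVP in the gas phase, energies are told in electronic energy and a barrier is measured from the reactant at its lowest located minimum, save where something else is named. For this closure the calculation gives a barrier of 18.0 kcal/mol above the reactant at its lowest located minimum, in electronic energy at ωB97M-V/def2-TZVP//B3LYP-D3(BJ)/def2-SVP in the gas phase.

What happens to that figure once the motions of the molecule are counted? The first correction gives a barrier of 17.1 kcal/mol above the reactant at its lowest located minimum, in electronic energy with zero-point energy at ωB97M-V/def2-TZVP//B3LYP-D3(BJ)/def2-SVP in the gas phase. At B3LYP-D3(BJ)/def2-SVP in the gas phase, electronic energy with zero-point energy in place of electronic energy moves the barrier, counted from the reactant at its lowest located minimum, by 0.9 kcal/mol: the two values count as about the same. The next kind of energy gives a barrier of 16.8 kcal/mol above the reactant at its lowest located minimum, in enthalpy at ωB97M-V/def2-TZVP//B3LYP-D3(BJ)/def2-SVP in the gas phase. At B3LYP-D3(BJ)/def2-SVP in the gas phase, enthalpy in place of electronic energy lowers the barrier, counted from the reactant at its lowest located minimum, by 1.2 kcal/mol.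

The term that goes into a rate comes next: the gap between the saddle point and the reactant once the motions of the molecule and the temperature are counted. For this step the harmonic treatment gives a barrier of 18.2 kcal/mol above the reactant at its lowest located minimum, in free energy (harmonic, 1 atm) at ωB97M-V/def2-TZVP//B3LYP-D3(BJ)/def2-SVP in the gas phase. Treating the low modes differently gives a barrier of 17.7 kcal/mol above the reactant at its lowest located minimum, in free energy (low modes after Grimme, 1 atm) at ωB97M-V/def2-TZVP//B3LYP-D3(BJ)/def2-SVP in the gas phase. The standard state comes last, with a barrier of 18.2 kcal/mol above the reactant at its lowest located minimum, in free energy (harmonic, 1 M) at ωB97M-V/def2-TZVP//B3LYP-D3(BJ)/def2-SVP in the gas phase and a barrier of 17.7 kcal/mol above the reactant at its lowest located minimum, in free energy (low modes after Grimme, 1 M) at ωB97M-V/def2-TZVP//B3LYP-D3(BJ)/def2-SVP in the gas phase.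

Does the figure move with the method? Keep the structures and swap the method behind the energy. With the saddle point and the minima on both sides kept as optimised at B3LYP-D3(BJ)/def2-SVP, the barrier in electronic energy above the reactant at its lowest located minimum in the gas phase comes to 19.8 kcal/mol at B3LYP-D3(BJ)/def2-SVP, 20.0 kcal/mol at B3LYP-D3(BJ)/def2-TZVP, 20.8 kcal/mol at ωB97X-D/6-311+G(d,p), 20.6 kcal/mol at ωB97X-D/def2-TZVP and 18.0 kcal/mol at ωB97M-V/def2-TZVP. Taken one at a time, from B3LYP-D3(BJ)/def2-SVP to B3LYP-D3(BJ)/def2-TZVP//B3LYP-D3(BJ)/def2-SVP the barrier, counted from the reactant at its lowest located minimum, moves by 0.2 kcal/mol: the two values count as about the same; both barriers are in electronic energy in the gas phase. Two further comparisons use another functional. From B3LYP-D3(BJ)/def2-SVP to ωB97X-D/6-311+G(d,p)//B3LYP-D3(BJ)/def2-SVP the barrier, counted from the reactant at its lowest located minimum, moves by 1.0 kcal/mol: the two values count as about the same; both barriers are in electronic energy in the gas phase. From B3LYP-D3(BJ)/def2-SVP to ωB97X-D/def2-TZVP//B3LYP-D3(BJ)/def2-SVP the barrier, counted from the reactant at its lowest located minimum, moves by 0.8 kcal/mol: the two values count as about the same; both barriers are in electronic energy in the gas phase.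

And what of a solvent around the molecule? The first solvent comes with two models. At B3LYP-D3(BJ)/def2-SVP, in electronic energy, a conductor-like polarizable continuum model of acetonitrile in place of the gas phase moves the barrier, counted from the reactant at its lowest located minimum, by 0.8 kcal/mol: the two values count as about the same. At B3LYP-D3(BJ)/def2-SVP, in electronic energy, the SMD (solvation model based on density) continuum model of acetonitrile in place of the gas phase moves the barrier, counted from the reactant at its lowest located minimum, by 0.7 kcal/mol: the two values count as about the same. The second solvent comes with the same two models. At B3LYP-D3(BJ)/def2-SVP, in electronic energy, a conductor-like polarizable continuum model of toluene in place of the gas phase moves the barrier, counted from the reactant at its lowest located minimum, by 0.4 kcal/mol: the two values count as about the same. At B3LYP-D3(BJ)/def2-SVP, in electronic energy, the SMD (solvation model based on density) continuum model of toluene in place of the gas phase moves the barrier, counted from the reactant at its lowest located minimum, by 0.5 kcal/mol: the two values count as about the same.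

Past the saddle point, the path ends at the closed ring. The closure has a reaction energy of -24.9 kcal/mol between the minima at the two ends of the path, in electronic energy at ωB97M-V/def2-TZVP//B3LYP-D3(BJ)/def2-SVP in the gas phase. The step carries a reaction energy of -21.2 kcal/mol between the minima at the two ends of the path, in electronic energy at B3LYP-D3(BJ)/def2-SVP in the gas phase.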